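Let us put the reactant on the board, `C/[C:2](N)=[CH:9]/C[CH:8]=O`, and read it as drawn. C2 carries a methyl group and an amino group and is double-bonded to C9. C9 carries one hydrogen and is joined through a methylene group to C8. C8 is the aldehyde carbon: it is double-bonded to oxygen and bears H8. In the product, `C[CH:2](N)[CH:9]1C[C:8]1=O`, C8, C9 and the methylene carbon make a ring of three atoms, and the carbonyl group is still on C8. The former H8 now sits on C2. Reading the two drawings against each other gives the list of changes. C8-C9 forms and C2-H8 forms. C8-H8 breaks. C2-C9 drops to a single bond. The reacting atoms C2, C9, C8 and H8 form a ring of four atoms at the transition state.

What would one expect with nothing but these drawings? The forecaster reasoned that the amino group on C2 makes C9 a nucleophile and that its attack on the aldehyde carbon is the natural opening motion. It reasoned that this attack would put negative charge on oxygen and positive charge on C2. Only then, the forecaster thought, would the hydrogen on C8 be hydridic enough to move over to C2. The forecaster pictured that migration across four centres as geometrically awkward, so it expected the hydrogen transfer to trail the ring closure. From this it expected a single transition state on a path with two recognisable stages. The forecaster judged the product to be costly in energy next to the conjugated reactant, so the transition state should be late. The forecaster argued that ring closure, loss of conjugation and the four-centre shift would all cost energy, and that separated charge would find no stabilisation in the gas phase. It thought that the amino and methyl groups on C2 would soften this somewhat.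

Now we walk the computed path, and two conventions come before anything else. On energies, barriers are counted from the minimum at the reactant end of the path; unless something else is named they are given in electronic energy, in the gas phase, at B3LYP-D3(BJ)/def2-SVP. On the bonding measures, the charges are IAO charges and the bond orders are of Wiberg's kind, in the IAO basis.

We stop at a point in the middle of the stretch and look at the distance across the closing ring and at where H8 stands: at 51% of the stretch of the path in which the bonds change the electronic energy at B3LYP-D3(BJ)/def2-SVP in the gas phase is 57.6 kcal/mol above the minimum at the reactant end of the path, with C2-H8 at 1.93 Å (bond order 0.06), C8-C9 at 1.65 Å (0.59), C8-H8 at 1.15 Å (0.81).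

Where does the top lie? In the calculation, the transition state lies at 68% of the stretch of the path in which the bonds change. The climb to it is a barrier in electronic energy above the minimum at the reactant end of the path at B3LYP-D3(BJ)/def2-SVP in the gas phase that comes to 68.9 kcal/mol. Beside it we write the second level's value, a barrier in electronic energy above the minimum at the reactant end of the path at ωB97M-V/def2-TZVP//B3LYP-D3(BJ)/def2-SVP in the gas phase that comes to 71.5 kcal/mol. On the height, the blind forecast of 52.0 kcal/mol for the barrier in electronic energy above the minimum at the reactant end of the path at B3LYP-D3(BJ)/def2-SVP in the gas phase came out 16.9 kcal/mol too low.

The next thing to look at is H8 itself, between its old carbon and its new one, at a point beyond the top: at 76% of the stretch of the path in which the bonds change the electronic energy at B3LYP-D3(BJ)/def2-SVP in the gas phase is 64.2 kcal/mol above the minimum at the reactant end of the path, with C2-H8 at 1.34 Å (bond order 0.59), C8-C9 at 1.55 Å (0.83), C8-H8 at 1.50 Å (0.27).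

That leaves the questions of sequence and shape. C8-C9 is half changed at 43% of the stretch of the path in which the bonds change, and C8-H8 is half changed at 70% of that stretch. Turning to the sequence: the blind forecast that C8-C9 would change before C8-H8 along the path holds: along the path C8-C9 changes before C8-H8. For the new bond to hydrogen, along the path C8-C9 changes before C2-H8. As to where the top sits among the bond changes, the blind forecast that the transition state would be late does not hold: judged by how far the bond changes have come, the transition state is central. The forecast that the path would run in two stages does not hold: the path runs in one stage.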